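`c1c(Cl)cccc1-c1c[nH]c2nc[n:7][c:9]([N:3]3[CH2:8][CH2:6][CH:2]([CH2:1][CH2:4]3)[NH:5]C)c12`

Start with the neighbours: a fused bicyclic heteroaromatic hangs from N3 through C9, a methylamino group hangs from C2 through N5, and a chlorophenyl group rides on the pyrrole ring of that bicycle. Your question was this: how high is the barrier out of the chair? Here is the molecule: `c1c(Cl)cccc1-c1c[nH]c2nc[n:7][c:9]([N:3]3[CH2:8][CH2:6][CH:2]([CH2:1][CH2:4]3)[NH:5]C)c12`

The part that moves is the saturated ring C1-C4-N3-C8-C6-C2. What happens here is a piperidine ring passing out of its chair. The chair is the one in which N5 on C2 is equatorial. The ring sets out as a chair and finishes as a twist-boat. OrbMol v2 (a neural network potential) gave both geometries and energies.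

The forecaster began from the familiar cost of taking a saturated amine ring out of its chair, with a half-chair-like barrier and a twist-boat lying well above the chair. N3 was seen as giving its lone pair into the electron-poor pyrimidine through C9, which left it flattened and carrying less torsional strain around C4-N3 and C8-N3, and that was taken to trim both the barrier and the twist-boat slightly. The chlorophenyl group was judged to press towards the ring methylenes C4 and C8 and to twist N3-C9 already in the chair. The forecaster thought the twist-boat might ease that crowding and the transition state briefly worsen it, with a small net cost at the barrier. The methylamino group on C2, far from the aromatic system and offered no useful bond to N3, was expected to add only a little. The forecaster therefore committed to a barrier slightly under the parent value and an end point about where the parent's lies.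

Now for what came out. Gas-phase electronic energy is meant, measured from the starting minimum, except where stated. The calculation gives a barrier of 9.6 kcal/mol in electronic energy. The barrier belongs to one initial conformer. For the barrier in electronic energy the forecast stood at 9.8 kcal/mol, 0.2 kcal/mol too high. Alongside it stands a free energy barrier of 9.5 kcal/mol at 298 K (low modes after Grimme). The potential mimics ωB97M-V in def2-TZVPD. The step ends 4.9 kcal/mol above its start in electronic energy. For end minus start in electronic energy the forecast came to 5.0 kcal/mol, 0.1 kcal/mol too high. In free energy at 298 K, end minus start is 4.7 kcal/mol. The profile also holds a barrier of 4.7 kcal/mol in electronic energy for the way back. At the saddle point the sum of the three bond angles at N3 comes to 358°; it is about 350° in the chair and about 345° in the twist-boat. The ring's puckering amplitude moves from 0.56 Å through 0.59 Å at the saddle to 0.79 Å. At the transition state the twist about N3-C9 (zero when flat) comes to about 25°. Other ways out of this chair, and the other chair, were not computed.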